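`C=C[N:1]=[N+:9]=[N-:8].C[C:6](C1CCC1)=[CH2:3]`

The two reactions differ at a single place, the group on N1 of the azide. In the vinyl member, `C=C[N:1]=[N+:9]=[N-:8]`, a carbon-carbon double bond is attached directly to N1. In the cyanomethyl member, `N#CC[N:1]=[N+:9]=[N-:8]`, a methylene carbon stands between N1 and the cyano group. In both azides N9 stands between N1 and N8 and carries the formal positive charge, while N8 carries the formal negative charge. The partner is the same in both, `[CH2:3]=[C:6](C)C1CCC1`, whose double bond joins C6, bearing a methyl group and a cyclobutyl ring, to the methylene end C3.

The reactions as drawn are `C=C[N:1]=[N+:9]=[N-:8].C[C:6](C1CCC1)=[CH2:3]>>C=C[N:1]1[N:9]=[N:8][CH2:3][C@@:6]1(C)C1CCC1` for the vinyl member and `N#CC[N:1]=[N+:9]=[N-:8].C[C:6](C1CCC1)=[CH2:3]>>C[C@@:6]1(C2CCC2)[N:1](CC#N)[N:9]=[N:8][CH2:3]1` for the cyanomethyl member. Two bonds form, N1-C6 and N8-C3, and a five-membered ring closes. C6-C3 drops to a single bond, and N1-N9 drops to a single bond. The varied group therefore sits on an atom that gains a bond, and N8, at the other end of the azide, gains the second one.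

What does this exchange of groups do to the barrier? And what does it do at the transition state, to the two new bonds and to the atoms that carry them? For the energies, what follows is electronic energy at ωB97M-V/def2-TZVP on geometries from B3LYP-D3(BJ)/def2-SVP in the gas phase, with each barrier counted from the separated molecules, wherever nothing else is named. The calculation finds that from the cyanomethyl member to the vinyl member the barrier in electronic energy above the separated molecules at ωB97M-V/def2-TZVP//B3LYP-D3(BJ)/def2-SVP in the gas phase goes up by 1.7 kcal/mol, from 18.0 kcal/mol to 19.7 kcal/mol.

The transition state of each member comes next. Bond orders are Wiberg bond orders in the IAO basis and charges are IAO charges, at B3LYP-D3(BJ)/def2-SVP. The transition state is early in both members. The group was changed on N1, and the bond to ask about is N1-C6, then N8-C3 at the other end of the azide. How far has each of these bonds come in the two members, and what charges do N8, C6 and C3 carry? The two members are about the same in the share of its change in bond order that N1-C6 has made, the share of its change in bond order that N8-C3 has made, the charge on N8, the charge on C6 and the charge on C3, all at the transition state.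

Attention turns to N1 itself, the atom that carries the varied group. There, the charge on N1 at the transition state of the vinyl member, -0.20 e, is more positive than that at the transition state of the cyanomethyl member, -0.25 e.

And where does the step end, once the five-membered ring is closed? In the calculation, the reaction energy in electronic energy between the separate, relaxed molecules of the two sides at ωB97M-V/def2-TZVP//B3LYP-D3(BJ)/def2-SVP in the gas phase for the vinyl member, -31.9 kcal/mol, is higher than that for the cyanomethyl member, -33.5 kcal/mol. For comparison, the barrier in electronic energy above the separated molecules at B3LYP-D3(BJ)/def2-SVP in the gas phase for the cyanomethyl member, 10.6 kcal/mol, is lower than that for the vinyl member, 12.6 kcal/mol.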